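`C[N:5]=[C:6]=O.C#[C:9][C:8](C)=O`

C6-C9 and N5-C8 are the bonds to form and C8-C9 the bond to break in `C[N:5]=[C:6]=O.C#[C:9][C:8](C)=O>>C#[C:9][C:6](=O)[N:5](C)[C:8](C)=O`. The class of this step gathers steps that start from two molecules, drawn from a public data set and recomputed alike, in each of which, as here, a carbon-carbon bond forms, a carbon-nitrogen bond forms, a carbon-carbon bond breaks and a carbon-nitrogen double bond becomes a single bond. Of a structure only the changing bonds, and which of them have an atom in common, decide on membership; 10 non-hydrogen atoms is the largest member's size. One partner, `C[N:5]=[C:6]=O`, is methyl isocyanate: N5 carries a methyl group and a double bond to C6, and C6 carries another double bond, to oxygen. The other partner, `C#[C:9][C:8](C)=O`, is methyl ethynyl ketone. Its carbonyl carbon C8 bears a methyl group, the carbonyl oxygen and C9, and C9 is the inner carbon of a terminal alkyne, joined by a triple bond to the carbon that carries the one alkyne hydrogen. In the same step C9 passes from C8 to C6, N5 takes up C8, and N5-C6 drops to a single bond. At the saddle point N5, C6, C9 and C8 form a ring of four atoms. In the product, `C#[C:9][C:6](=O)[N:5](C)[C:8](C)=O`, C6 is a carbonyl carbon bearing the ethynyl group, and N5 bears the methyl group, C6 and the acetyl group built on C8. Gas phase, electronic energies, barriers from the separated molecules; the geometries come from B3LYP-D3(BJ)/def2-SVP. At B3LYP/def2-SVP this step's barrier is 49.3 kcal/mol, at B3LYP-D3(BJ)/def2-SVP 43.6 kcal/mol: a move by -5.7 kcal/mol. The 44 steps of its class computed alike show -6.8 kcal/mol in the median for that change, eight of ten between -8.2 kcal/mol and -5.1 kcal/mol: this step lies inside that span. The barrier at B3LYP-D3(BJ)/def2-SVP of a next step computed alike is estimated by its barrier at B3LYP/def2-SVP with the class's median added, give or take 1.7 kcal/mol: the sum lay that near in eight of ten or more of the steps counted. This step itself: 49.3 kcal/mol at B3LYP/def2-SVP against 43.6 kcal/mol at B3LYP-D3(BJ)/def2-SVP, 5.7 kcal/mol apart; with the median added 42.5 kcal/mol, 1.1 kcal/mol apart: within the allowance. This step belongs to the 44 steps counted.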